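`CCC[C@@:5]1(C)[CH2:3][C:2](=O)[O:1]1>>CCC[C:5](C)=[CH2:3].O=[C:2]=[O:1]` and `COC(=O)c1ccc([C@:5]2(C)[CH2:3][C:2](=O)[O:1]2)cc1>>COC(=O)c1ccc([C:5](C)=[CH2:3])cc1.O=[C:2]=[O:1]`.

The two reactions shown share their class: either one, taken from left to right as drawn, is a loss of carbon dioxide from a beta-lactone ([2+2] cycloreversion to an alkene).

Both reactions share one core. On the left-hand side of each stands a single molecule with a four-membered ring built from O1, C2, C3 and C5; C2 carries a carbonyl oxygen outside the ring, and C5 carries a methyl group. On the right-hand side of each stand two molecules: carbon dioxide, which holds C2 and O1, and an alkene, which holds C3 and C5. For both members the change in bonds is the same. C3-C2 and C5-O1 are lost, and the ring is gone with them. C3-C5, a single bond on the left-hand side, rises to a double bond, with C3 as the methylene end of the alkene. O1-C2, also single on the left-hand side, rises to a double bond, and C2 then stands between two doubly bonded oxygen atoms.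

The one group that is changed is the remaining substituent on C5: a propyl group in the propyl member, a 4-(methoxycarbonyl)phenyl group in the 4-(methoxycarbonyl)phenyl member. It sits directly on C5, an atom whose bonds change, on both sides: on the left-hand side on a ring atom, on the right-hand side on an alkene carbon. Within the 4-(methoxycarbonyl)phenyl group, the ester group stands para to the benzene ring carbon bonded to C5, three ring bonds away from that carbon.

Lower means more negative or less positive, and a lower member is named only where the two differ by more than 1.0 kcal/mol; at neither level is a structure relaxed again: reactants and products stand as optimised at B3LYP-D3(BJ)/def2-SVP; only the level changes; the reaction energies stay electronic and in the gas phase; for both members the reaction energy is taken between the separate, relaxed molecules of the two sides, right-hand side less left-hand side.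

The reaction energies at B3LYP/def2-SVP are -9.3 kcal/mol (the propyl member) and -12.7 kcal/mol (the 4-(methoxycarbonyl)phenyl member): a difference of 3.4 kcal/mol, and the 4-(methoxycarbonyl)phenyl member lies lower.

The propyl member's reaction energy at B3LYP-D3(BJ)/def2-SVP amounts to -6.1 kcal/mol, the 4-(methoxycarbonyl)phenyl member's to -8.7 kcal/mol, so that the 4-(methoxycarbonyl)phenyl member lies 2.6 kcal/mol lower.

The difference, the 4-(methoxycarbonyl)phenyl member's reaction energy less the propyl member's, is itself a reaction energy: that of a formal exchange, the 4-(methoxycarbonyl)phenyl member's reaction run forwards and the propyl member's run backwards.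

The propyl member's reaction energy shifts by +3.2 kcal/mol between B3LYP/def2-SVP and B3LYP-D3(BJ)/def2-SVP; the 4-(methoxycarbonyl)phenyl member's shifts by +4.0 kcal/mol; the difference was -3.4 kcal/mol and becomes -2.6 kcal/mol: a change of 0.8 kcal/mol.

For 196 counted pairs from 106 reactions of the class, a pair's difference changes by a median of 0.2 kcal/mol, against 4.1 kcal/mol for a reaction energy alone, both as sizes; in eight pairs out of ten the change is 0.6 kcal/mol or less; 140 pairs can be ranked at B3LYP/def2-SVP, and at B3LYP-D3(BJ)/def2-SVP the ranking is unchanged in 138, reversed in none and lost, as too close, in 2; this pair was itself counted for the class.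

If a pair is a new one of this class, estimate the difference at B3LYP-D3(BJ)/def2-SVP by the one at B3LYP/def2-SVP; eight times out of ten the two lie within 0.6 kcal/mol; of the 140 ranked pairs the ranking survives in 138; for a single reaction energy the median shift is 4.1 kcal/mol: at least twice a difference's 0.2 kcal/mol; the accuracy of either level is not what these counts test.

Carried over unchanged, this pair's difference would be off by 0.8 kcal/mol, outside the 0.6 kcal/mol allowed; and the 4-(methoxycarbonyl)phenyl member keeps the lower reaction energy from B3LYP/def2-SVP to B3LYP-D3(BJ)/def2-SVP.

How often such an estimate holds was counted on some computed cases of the class; for further cases it may hold less often.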